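How far is the barrier of this step corrected, in which direction, and what margin do I keep on a further step of its kind?

Let us read the groups on the reacting atoms off the drawing, `C#C[C@H:9](O)[C:3]#[N:6]>>C#C[C@H:9](O)[N+:6]#[C-:3]`. The bonds that change in this step: a carbon-nitrogen bond forms and a carbon-carbon bond breaks; the members of its class, steps that start from one molecule, drawn from two public data sets and recomputed here, share this pattern. In the steps of one class the same bonds change and the same ones share an atom; the members have at most 10 non-hydrogen atoms.

The reactant, `C#C[C@H:9](O)[C:3]#[N:6]`, is an open chain built around one saturated carbon, C9. Its six non-hydrogen atoms are four carbons, one oxygen and one nitrogen. C9 carries four different groups: a hydrogen, a hydroxyl group, an ethynyl group and a cyano group, and the drawing gives this stereocentre a defined configuration. The cyano group holds the other two reacting atoms. Its carbon, C3, is attached to C9, and a triple bond joins C3 to N6. N6 stands at the end of the chain with no further neighbour, and neither C3 nor N6 carries a formal charge. In the step, C9-C3 breaks and C9-N6 forms, so C9 exchanges one end of the cyano group for the other. The product, `[C-:3]#[N+:6][C@@H:9](O)C#C`, has an isocyano group on C9: N6 now bears C9 and a formal positive charge, and C3, now the end of the chain, bears a formal negative charge.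

B3LYP-D3(BJ)/def2-SVP for energies, geometries and harmonic frequencies alike, an ideal gas at 298.15 K and 1 atm; in this class one molecule passes through the saddle point, and barriers count from the minimum at the reactant end of the path. Three terms lead from the electronic barrier to the free energy of activation: zero-point energy, thermal enthalpy, and minus the temperature times the entropy, each as a change. This step's barrier is 54.3 kcal/mol in electronic energy and 52.6 kcal/mol in free energy: a correction of -1.7 kcal/mol. Taken alone the entropy term amounts to -0.1 kcal/mol; with one molecule, translation is kept and rotation nearly so, and what changes is vibration. In the 250 steps counted for this class the median correction is -2.0 kcal/mol, four in five from -3.3 kcal/mol to -1.3 kcal/mol; this step's correction lies inside that range. Taking 2.0 kcal/mol off the electronic barrier of each of these steps gave the one in free energy to within 1.3 kcal/mol in at least four cases in five: the margin to keep. Here: 52.3 kcal/mol with the median correction, 52.6 kcal/mol by the calculation: 0.3 kcal/mol apart, inside the margin.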